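I begin where the forecaster began. It had the structures, the bonds that change, the level and the medium, and it had no number from the calculation. I have the same drawing in front of me: `CC[C@@]1(C(=O)OC)C[C@@H:8]2[CH:4]=[N:9][C@@:2]1(C)[N:5]=[N:1]2>>CC[C@@]1(C(=O)OC)C[CH:8]=[CH:4][N:9]=[C:2]1C.[N:1]#[N:5]`. As drawn, from left to right, this step is a retro-Diels-Alder loss of dinitrogen from the bicyclic adduct of an azine and an alkene.

I read the reactant atom by atom. C2 carries a methyl group and is bonded to N9 and N5. C8 carries one hydrogen and is bonded to N1 and C4. Three bridges of two atoms each join C2 and C8. One is the pair N5 and N1, linked by a double bond. One is the pair N9 and C4, also linked by a double bond. The third is the methylene and the carbon with the ethyl and ester groups.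

Now the changes. Two bonds break: C2-N5 and N1-C8. The pair N5 and N1 leaves as dinitrogen. N5-N1 rises to a triple bond, C2-N9 rises to a double bond, C8-C4 rises to a double bond, and C4-N9 drops to a single bond. What stays behind is one six-membered ring with one nitrogen in it.

Now the forecast. The forecaster reasoned that the step should release a great deal of energy, since dinitrogen leaves and the new ring gains conjugation. It concluded that the transition state should be early. It pictured both breaking bonds as moderately stretched. The forecaster argued that a fully substituted C2 should bear a growing positive charge better than the secondary C8. It expected C2-N5 to be the longer of the two at the transition state, and it expected N1-C8 to lag slightly. The forecaster judged that the gained conjugation and the double bond already in the ring should lower the cost against an all-carbon analogue. It guessed one figure for the barrier from that.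

I take these in turn, and I start with the geometry. I look at the bond at C2. The optimised structures give a C2-N5 distance of 1.52 Å at the reactant end of the path and a C2-N5 distance of 1.82 Å at the transition state. The forecast of 2.05 Å for C2-N5 is 0.23 Å longer than the calculated value.

For the bond at C8 the calculation has an N1-C8 distance of 1.51 Å at the reactant end of the path and an N1-C8 distance of 1.83 Å at the transition state. The forecast of 1.95 Å for N1-C8 is 0.12 Å longer than the calculated value and counts as a hit. C2-N5 at the transition state, 1.82 Å, and N1-C8, 1.83 Å, are about the same.

I need a scale for these bonds next. The bond orders are of Wiberg's kind, in the IAO basis and the charges are IAO charges, at B3LYP-D3(BJ)/def2-SVP. At the saddle point I count a C2-N5 bond order of 0.56 at the transition state and an N1-C8 bond order of 0.57. The departing pair shows an N5-N1 bond order of 2.33. In the ring I read a C2-N9 bond order of 1.25, a C8-C4 bond order of 1.24 and a C4-N9 bond order of 1.59. On average the two breaking bonds stand at 39% of their change in bond order. The blind forecast that the transition state would be early holds: this is an early transition state. N1-C8 and C2-N5 are about equally far along at the transition state, with a synchronicity of 1.00 at the transition state. Along the path the bonds change in one stage, and along the path N1-C8 and C2-N5 change together.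

That leaves the energy. The level is M06-2X/def2-TZVP//B3LYP-D3(BJ)/def2-SVP in the gas phase and the energies are given in electronic energy, unless something else is named; a barrier is counted from the reactant at its lowest located minimum. For the whole step the calculation has a reaction energy of -36.5 kcal/mol in electronic energy between the separate, relaxed molecules of the two sides at M06-2X/def2-TZVP//B3LYP-D3(BJ)/def2-SVP in the gas phase.

How high is the pass? On the geometries optimised at B3LYP-D3(BJ)/def2-SVP, the saddle point's and those of the minima on both sides, the barrier in electronic energy above the reactant at its lowest located minimum in the gas phase comes to 7.3 kcal/mol at B3LYP-D3(BJ)/def2-SVP, 6.7 kcal/mol at B3LYP/6-31G(d), 10.9 kcal/mol at ωB97X-D/6-311+G(d,p), 10.7 kcal/mol at ωB97X-D/def2-TZVP and 9.1 kcal/mol at M06-2X/def2-TZVP. The blind forecast of 25.0 kcal/mol for the barrier in electronic energy above the reactant at its lowest located minimum at M06-2X/def2-TZVP//B3LYP-D3(BJ)/def2-SVP in the gas phase lies 15.9 kcal/mol over the calculated value.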